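The structures of `CC(C)/[CH:9]=[S+:7]/[O-:5].NC(=O)[CH:3]=[CH2:4]>>CC(C)[C@H:9]1[S:7][O:5][CH2:4][C@@H:3]1C(N)=O` put an isopropyl group on C9, the carbon end of the chain C9, S7, O5, which bears a formal positive charge on S7 and a formal negative charge on O5. The amide group stands on C3 of the alkene, and C4 is its methylene end. As drawn, from left to right, this step is a 1,3-dipolar cycloaddition of a sulfine (a thiocarbonyl oxide) to an alkene. Read from the drawing, C9-C3 and O5-C4 are the new bonds, while C9-S7 and C3-C4 each drop to a single bond, and the product holds a five-membered ring of C9, S7, O5, C4 and C3. The saddle point between the two sides is exo, with the amide carbonyl group s-trans to the C3-C4 double bond, and its reacting atoms form a ring of five atoms.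

The forecaster reasoned that the sulfine was a comparatively stabilized dipole and that the alkene was only modestly activated. It inferred its figure for the barrier from these two points. The forecaster expected the step to run downhill because two pi bonds would give way to two new single bonds. It expected the weak sulfur-oxygen single bond of the product and the lost charge-separated stabilization of the sulfine to hold that release of energy back.

How high, then, is the saddle point? Throughout, energies are given in electronic energy at ωB97M-V/def2-TZVP//B3LYP-D3(BJ)/def2-SVP in the gas phase, unless something else is named, and a barrier is counted from the separated molecules. The calculation gives a barrier of 17.0 kcal/mol in electronic energy above the separated molecules at ωB97M-V/def2-TZVP//B3LYP-D3(BJ)/def2-SVP in the gas phase. For that quantity, the blind forecast of 16.0 kcal/mol for the barrier in electronic energy above the separated molecules at ωB97M-V/def2-TZVP//B3LYP-D3(BJ)/def2-SVP in the gas phase was 1.0 kcal/mol too low, which counts as a hit.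

Zero-point energy is the vibrational energy that a molecule keeps even in the lowest level of each of its vibrations. With that term, the saddle point carries a barrier of 18.6 kcal/mol in electronic energy with zero-point energy above the separated molecules at ωB97M-V/def2-TZVP//B3LYP-D3(BJ)/def2-SVP in the gas phase. Enthalpy brings a barrier of 18.0 kcal/mol in enthalpy above the separated molecules at ωB97M-V/def2-TZVP//B3LYP-D3(BJ)/def2-SVP in the gas phase. Passing to free energy, one obtains a barrier of 31.7 kcal/mol in free energy (harmonic, 1 atm) above the separated molecules at ωB97M-V/def2-TZVP//B3LYP-D3(BJ)/def2-SVP in the gas phase. Treating the low modes after Grimme yields a barrier of 32.4 kcal/mol in free energy (low modes after Grimme, 1 atm) above the separated molecules at ωB97M-V/def2-TZVP//B3LYP-D3(BJ)/def2-SVP in the gas phase. A change of standard state brings a barrier of 30.5 kcal/mol in free energy (low modes after Grimme, 1 M) above the separated molecules at ωB97M-V/def2-TZVP//B3LYP-D3(BJ)/def2-SVP in the gas phase.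

From where is the climb counted? All of these figures begin at the separated molecules. A second zero is the complex of the two partners, and from it the calculation reports a barrier of 23.7 kcal/mol in electronic energy above the complex of the two partners at ωB97M-V/def2-TZVP//B3LYP-D3(BJ)/def2-SVP in the gas phase. With the low modes after Grimme, that zero brings a barrier of 25.5 kcal/mol in free energy (low modes after Grimme, 1 atm) above the complex of the two partners at ωB97M-V/def2-TZVP//B3LYP-D3(BJ)/def2-SVP in the gas phase. Counted from the complex of the two partners the barrier in electronic energy at B3LYP-D3(BJ)/def2-SVP in the gas phase is 11.1 kcal/mol higher than counted from the separated molecules. The depth of the complex is no sharp number here: in a double-zeta basis close partners borrow each other's basis functions, and that lowers both the complex and the transition state by a few kcal/mol against the separated molecules.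

Where does the step lead? The step ends with a reaction energy in electronic energy between the minima at the two ends of the path at ωB97M-V/def2-TZVP//B3LYP-D3(BJ)/def2-SVP in the gas phase that comes to -29.7 kcal/mol. The same minima show a reaction energy in electronic energy between the minima at the two ends of the path at B3LYP-D3(BJ)/def2-SVP in the gas phase that comes to -35.2 kcal/mol. The two sides have a reaction energy in electronic energy between the separate, relaxed molecules of the two sides at ωB97M-V/def2-TZVP//B3LYP-D3(BJ)/def2-SVP in the gas phase that comes to -36.4 kcal/mol. The blind forecast of -22.0 kcal/mol for the reaction energy in electronic energy between the separate, relaxed molecules of the two sides at ωB97M-V/def2-TZVP//B3LYP-D3(BJ)/def2-SVP in the gas phase was 14.4 kcal/mol too high.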